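`[CH2:8]=[NH+:3][CH2-:2].COC(=O)O[CH:5]=[C:9](C)C`

One position varies in this series: the group on C5. Four groups are tried there: methoxycarbonyloxy, ethoxycarbonyl, methoxymethyl and ethoxy. What has to be known before anything is compared? What stays fixed, and a drawing can supply that. For the methoxycarbonyloxy member the reaction is `[CH2:8]=[NH+:3][CH2-:2].COC(=O)O[CH:5]=[C:9](C)C>>COC(=O)O[C@@H:5]1[CH2:8][NH:3][CH2:2][C:9]1(C)C`.

The dipole `[CH2:8]=[NH+:3][CH2-:2]` is common to all four. Its carbon C8 is joined by a double bond to N3, which bears the formal positive charge, and N3 is joined to C2, which bears the formal negative charge. The alkene `COC(=O)O[CH:5]=[C:9](C)C` has its double bond between C5 and C9, and C9 carries two methyl groups in every member. Two bonds form: C8-C5 and C2-C9. C8-N3 drops to a single bond, and C5-C9 drops to a single bond. The product is a saturated ring of five atoms, C5, C8, N3, C2 and C9, with the varied group on C5 and the two methyl groups on C9. At the transition state the reacting atoms form a ring of five atoms in all four members.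

What differs, then? The group on C5, and it stands directly on a reacting atom. In the methoxycarbonyloxy member an oxygen atom joins the group to C5, and that oxygen carries a carbonyl carbon with a methoxy group. In the ethoxy member, `CCO[CH:5]=[C:9](C)C`, an oxygen atom joins the group to C5 as well, and that oxygen carries an ethyl group. In the ethoxycarbonyl member, `CCOC(=O)[CH:5]=[C:9](C)C`, the carbonyl carbon itself stands on C5, with an ethoxy group beyond it. In the methoxymethyl member, `COC[CH:5]=[C:9](C)C`, a methylene carbon stands on C5, with a methoxy group beyond it. The drawings sort the members in two ways. By the atom on C5, methoxycarbonyloxy and ethoxy form one pair, with oxygen, and ethoxycarbonyl and methoxymethyl the other, with carbon. By the carbonyl group, methoxycarbonyloxy and ethoxycarbonyl have one, and methoxymethyl and ethoxy have none.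

A drawing stops there. It leaves open how high each barrier stands and which other quantity changes from member to member along with the barriers. Each candidate has to be asked about separately.

Any energy needs its terms fixed: unless something else is named, an energy here is an electronic energy at ωB97M-V/def2-TZVP on geometries from B3LYP-D3(BJ)/def2-SVP in the gas phase and a barrier is counted from the separated molecules. Each member's transition state is the exo one; the endo paths are not compared here. How high, then, are the four barriers? In rising order of the barrier in electronic energy above the separated molecules at ωB97M-V/def2-TZVP//B3LYP-D3(BJ)/def2-SVP in the gas phase: the ethoxycarbonyl member, -2.5 kcal/mol; the methoxymethyl member, 2.1 kcal/mol, and the methoxycarbonyloxy member, 2.3 kcal/mol, about the same; the ethoxy member, 4.1 kcal/mol. Across the series the calculation gives a range of 6.6 kcal/mol between the lowest and the highest value of the barrier in electronic energy above the separated molecules at ωB97M-V/def2-TZVP//B3LYP-D3(BJ)/def2-SVP in the gas phase in the series.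

One quantity at a time now has to be set beside these barriers. Now the reaction energies. In the calculation, in rising order of the reaction energy in electronic energy between the separate, relaxed molecules of the two sides at ωB97M-V/def2-TZVP//B3LYP-D3(BJ)/def2-SVP in the gas phase: the methoxycarbonyloxy member, -73.1 kcal/mol, and the methoxymethyl member, -72.7 kcal/mol, about the same; the ethoxycarbonyl member, -70.7 kcal/mol, and the ethoxy member, -70.5 kcal/mol, about the same. Does the reaction energy go along with the barrier here? Among the four members, in two of the four pairs that differ in both, the lower barrier in electronic energy above the separated molecules at ωB97M-V/def2-TZVP//B3LYP-D3(BJ)/def2-SVP in the gas phase goes with the lower reaction energy between the separate, relaxed molecules of the two sides, in the other two with the higher: the two do not go one way together; in one further pair the barrier differs though the reaction energy does not.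

The next thing to ask about is the geometry at the transition state. Two measures need a definition at this point: by bond order is meant the Wiberg bond order in the IAO basis, by charge the IAO charge, at B3LYP-D3(BJ)/def2-SVP. How far has the reaction come at that point? The transition state is early in all four members. How long are the new bonds there? For the bond that closes on C5, in rising order of the length of C8-C5 at the transition state: the methoxycarbonyloxy member, 2.48 Å; the ethoxy member, 2.53 Å, and the methoxymethyl member, 2.55 Å, about the same; the ethoxycarbonyl member, 2.72 Å. For the bond that closes on C9, in rising order of the length of C2-C9 at the transition state: the ethoxy member, 2.36 Å; the ethoxycarbonyl member, 2.43 Å, and the methoxycarbonyloxy member, 2.44 Å, and the methoxymethyl member, 2.44 Å, about the same. Which of the two new bonds has come further in each member? At the transition state of the methoxycarbonyloxy member, C2-C9 and C8-C5 are about equally far along, and at the transition state of the methoxymethyl member, C2-C9 and C8-C5 are about equally far along. C2-C9 and C8-C5 are about equally far along at the transition state of the ethoxy member. For the remaining member, C8-C5 at the transition state of the ethoxycarbonyl member, 2.72 Å, is longer than C2-C9, 2.43 Å.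

What is left to test is the charge on the reacting carbons, one atom at a time, member against member. On the dipole the carbon to look at is C8. In rising order of the charge on C8 at the transition state: the ethoxy member, -0.34 e; the methoxycarbonyloxy member, -0.30 e, and the methoxymethyl member, -0.30 e, and the ethoxycarbonyl member, -0.28 e, about the same. The other end of the dipole comes next, with C2 with a charge of -0.30 e at the transition state of the methoxycarbonyloxy member and C2 with a charge of -0.30 e at the transition state of the ethoxycarbonyl member. Beside them stand C2 with a charge of -0.29 e at the transition state of the methoxymethyl member and C2 with a charge of -0.28 e at the transition state of the ethoxy member.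

The alkene carbon that carries the varied group is the next one to ask about. Computed values are C5 with a charge of -0.01 e at the transition state of the methoxycarbonyloxy member and C5 with a charge of -0.25 e at the transition state of the ethoxycarbonyl member. Alongside them stand C5 with a charge of -0.21 e at the transition state of the methoxymethyl member and C5 with a charge of 0.01 e at the transition state of the ethoxy member. Does the charge on C5 go along with the barrier here? Among the four members, in every pair that differs in both, the lower barrier in electronic energy above the separated molecules at ωB97M-V/def2-TZVP//B3LYP-D3(BJ)/def2-SVP in the gas phase goes with the more negative charge on C5 at the transition state; in one further pair the barrier differs though that charge does not.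

C9 is the other alkene carbon, the one with the two methyl groups. In rising order of the charge on C9 at the transition state: the ethoxy member, -0.03 e, and the methoxycarbonyloxy member, -0.01 e, about the same; the methoxymethyl member, 0.02 e; the ethoxycarbonyl member, 0.06 e. Does the charge on C9 go along with the barrier here? Among the four members, in every pair that differs in both, the lower barrier in electronic energy above the separated molecules at ωB97M-V/def2-TZVP//B3LYP-D3(BJ)/def2-SVP in the gas phase goes with the more positive charge on C9 at the transition state; in one further pair the barrier differs though that charge does not.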